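Exam question: for the step `CC(=O)[N-:1][N+:9](C)=[CH2:8].C[C:5]#[C:4]CC#N>>CC(=O)[N:1]1[N:9](C)[CH2:8][C:5](C)=[C:4]1CC#N`, how high is the barrier at each level of theory on offer, and how far do the levels differ for this one saddle point?

Two bonds have to be made, C8-C5 and N1-C4, and no bond has to be broken outright. C8-N9 drops to a single bond, and C5-C4 drops to a double bond. N1 carries the acetyl group and a negative formal charge; N9 carries a methyl group and a positive formal charge, and C8 is its methylene end. In the other molecule, C5 bears a methyl group and C4 bears the cyanomethyl group. N1 and N9 stay bonded, so the two new bonds close a five-membered ring in the product, with both formal charges gone. The step drawn here, read from left to right, is a 1,3-dipolar cycloaddition of an azomethine imine to an alkyne.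

The saddle point and the minima on both sides were optimised at B3LYP-D3(BJ)/def2-SVP, and every other level is a single point on those geometries. How high is the saddle point at the level of the geometry? What does each single-point level give for it?

Throughout, unless the sentence names something else, read every energy as electronic energy at B3LYP-D3(BJ)/def2-SVP in the gas phase and every barrier as measured from the separated molecules. The saddle point stands at a barrier of 7.2 kcal/mol in electronic energy above the separated molecules at B3LYP-D3(BJ)/def2-SVP in the gas phase. The first single-point level brings a barrier of 17.8 kcal/mol in electronic energy above the separated molecules at B3LYP/def2-SVP//B3LYP-D3(BJ)/def2-SVP in the gas phase. The second brings a barrier of 10.0 kcal/mol in electronic energy above the separated molecules at ωB97X-D/def2-SVP//B3LYP-D3(BJ)/def2-SVP in the gas phase. The third brings a barrier of 12.0 kcal/mol in electronic energy above the separated molecules at ωB97X-D/6-311+G(d,p)//B3LYP-D3(BJ)/def2-SVP in the gas phase. The fourth brings a barrier of 11.2 kcal/mol in electronic energy above the separated molecules at M06-2X/6-311+G(d,p)//B3LYP-D3(BJ)/def2-SVP in the gas phase.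

Now the reaction energies, in the same order of levels. The step comes out with a reaction energy that comes to -65.4 kcal/mol in electronic energy between the separate, relaxed molecules of the two sides at B3LYP-D3(BJ)/def2-SVP in the gas phase. The first single-point level returns a reaction energy that comes to -55.4 kcal/mol in electronic energy between the separate, relaxed molecules of the two sides at B3LYP/def2-SVP//B3LYP-D3(BJ)/def2-SVP in the gas phase. The second returns a reaction energy that comes to -71.9 kcal/mol in electronic energy between the separate, relaxed molecules of the two sides at ωB97X-D/def2-SVP//B3LYP-D3(BJ)/def2-SVP in the gas phase. The third returns a reaction energy that comes to -65.2 kcal/mol in electronic energy between the separate, relaxed molecules of the two sides at ωB97X-D/6-311+G(d,p)//B3LYP-D3(BJ)/def2-SVP in the gas phase. The fourth returns a reaction energy that comes to -62.5 kcal/mol in electronic energy between the separate, relaxed molecules of the two sides at M06-2X/6-311+G(d,p)//B3LYP-D3(BJ)/def2-SVP in the gas phase.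

What remains is the distance of each single-point barrier from the barrier at the level of the geometry, level by level. For the first, set against B3LYP-D3(BJ)/def2-SVP, B3LYP/def2-SVP//B3LYP-D3(BJ)/def2-SVP raises the barrier, counted from the separated molecules, by 10.6 kcal/mol; both barriers are in electronic energy in the gas phase. For the second, set against B3LYP-D3(BJ)/def2-SVP, ωB97X-D/def2-SVP//B3LYP-D3(BJ)/def2-SVP raises the barrier, counted from the separated molecules, by 2.8 kcal/mol; both barriers are in electronic energy in the gas phase. For the third, set against B3LYP-D3(BJ)/def2-SVP, ωB97X-D/6-311+G(d,p)//B3LYP-D3(BJ)/def2-SVP raises the barrier, counted from the separated molecules, by 4.8 kcal/mol; both barriers are in electronic energy in the gas phase. For the fourth, set against B3LYP-D3(BJ)/def2-SVP, M06-2X/6-311+G(d,p)//B3LYP-D3(BJ)/def2-SVP raises the barrier, counted from the separated molecules, by 4.0 kcal/mol; both barriers are in electronic energy in the gas phase.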